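Both paths start from the same two molecules, methyl azide `C[N:3]=[N+:7]=[N-:1]` and the alkyne `C[C:2]#[C:5]c1cccc(Cl)c1`. The azide is a chain of three nitrogen atoms: N3 carries the methyl group, N7 stands in the middle with the formal positive charge, and N1 is the terminal atom with the formal negative charge. The alkyne has two carbon atoms joined by the triple bond C2-C5: C2 carries a methyl group, and C5 carries an aryl ring with a chlorine atom in the meta position. On either path the two ends of the azide chain, N3 and N1, each take one alkyne carbon. Two bonds form, and a ring of five atoms results, with three nitrogen atoms in a row and two carbon atoms. Both products carry the same substituents: two methyl groups and the aryl ring. What separates the paths is which end of the chain goes to which carbon.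

Path 2 is drawn as `C[N:3]=[N+:7]=[N-:1].C[C:2]#[C:5]c1cccc(Cl)c1>>C[n:3]1[n:7][n:1][c:2](C)[c:5]1-c1cccc(Cl)c1`. Here N3-C5 and N1-C2 form, and the product, `C[c:2]1[n:1][n:7][n:3](C)[c:5]1-c1cccc(Cl)c1`, has the aryl-bearing C5 bonded to the methyl-bearing N3, while the methyl-bearing C2 is bonded to N1. Path 1 is drawn as `C[N:3]=[N+:7]=[N-:1].C[C:2]#[C:5]c1cccc(Cl)c1>>C[n:3]1[n:7][n:1][c:5](-c2cccc(Cl)c2)[c:2]1C`. Here N3-C2 and N1-C5 form; in the product, `C[c:2]1[c:5](-c2cccc(Cl)c2)[n:1][n:7][n:3]1C`, the two methyl-bearing atoms N3 and C2 are bonded to each other, and the aryl-bearing C5 is bonded to N1. The two products are isomers, with the same ring atoms and a different placing of the groups around the ring.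

Two things are open. Which pairing of ends comes to the smaller barrier from the shared starting molecules? And what, at the two saddle points, is alike and what is different?

At the transition state of each path the reacting atoms form a ring of five atoms: N3, N7, N1, C2 and C5. For the progress of the bonds, the bond orders are of Wiberg's kind, in the IAO basis and the charges are IAO charges, at B3LYP-D3(BJ)/def2-SVP. As for the place of the saddle points on their paths, the transition state is early in both paths.

Now the heights. The level is ωB97M-V/def2-TZVP//B3LYP-D3(BJ)/def2-SVP in the gas phase, the energies are given in electronic energy and a barrier is counted from the separated molecules, unless something else is named. From path 1 to path 2 the barrier in electronic energy above the separated molecules at ωB97M-V/def2-TZVP//B3LYP-D3(BJ)/def2-SVP in the gas phase goes down by 1.4 kcal/mol, from 21.6 kcal/mol to 20.2 kcal/mol. Path 2 is favoured over path 1, of the paths computed.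

What do the two saddle points share, and where do they part? The two paths are about the same in the mean share of their change in bond order that the two forming bonds have made, the charge on N3, the charge on N1 and the synchronicity, all at the transition state. How do the two forming bonds stand to one another within each path? N1-C2 and N3-C5 are about equally far along at the transition state of path 2, and at the transition state of path 1, N1-C5 and N3-C2 are about equally far along.

Next come the charges on the two alkyne carbons, the atoms that take the new bonds. The calculation places -0.05 e on C5 at the transition state of path 2 and -0.03 e on C2. The other pairing shows -0.08 e on C5 at the transition state of path 1 and 0.00 e on C2.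

The ring products can be set side by side too: the reaction energy in electronic energy between the separate, relaxed molecules of the two sides at ωB97M-V/def2-TZVP//B3LYP-D3(BJ)/def2-SVP in the gas phase on path 2, -73.2 kcal/mol, is higher than that on path 1, -74.6 kcal/mol. One further pair of barriers remains: the barrier in electronic energy above the separated molecules at B3LYP-D3(BJ)/def2-SVP in the gas phase on path 1, 16.2 kcal/mol, is higher than that on path 2, 14.8 kcal/mol.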